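Two bonds change in `C[S:6]Cc1ccco1.C1C[CH:1]([Cl:4])C1>>C[S@@+:6](Cc1ccco1)[CH:1]1CCC1.[Cl-:4]`: S6-C1 forms and C1-Cl4 breaks. As drawn, from left to right, this step is a bimolecular alkylation of a sulfide by an alkyl halide to a sulfonium salt. The sulfide carries a methyl group and a methylene group attached to a furan ring. The alkyl halide is built on a four-membered carbon ring. S6 is the sulfur of the sulfide, and C1 is the ring carbon bearing Cl4. As drawn, the product has S6 bonded to three carbon atoms and bearing a positive formal charge, while Cl4 stands alone as a chloride anion. Two neutral molecules therefore end as a cation and an anion.

How high does the saddle point between these two ends lie? From which starting point is that height counted? What becomes of the number when the level of theory or the medium is changed? And where does the step end in energy?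

What follows is electronic energy at ωB97M-V/def2-TZVP on geometries from B3LYP-D3(BJ)/ma-def2-SVP (with p functions on hydrogen) in a conductor-like polarizable continuum model of acetonitrile wherever nothing else is named, with each barrier counted from the separated molecules; the geometries were optimised in that medium too. On that count, the calculation gives the step a barrier in electronic energy above the separated molecules at ωB97M-V/def2-TZVP//B3LYP-D3(BJ)/ma-def2-SVP (with p functions on hydrogen) in a conductor-like polarizable continuum model of acetonitrile that comes to 25.2 kcal/mol. The two partners also meet in a complex at the reactant end of the path, and this minimum is a starting point of its own. Taken from there, the same saddle point has a barrier in electronic energy above the complex of the two partners at ωB97M-V/def2-TZVP//B3LYP-D3(BJ)/ma-def2-SVP (with p functions on hydrogen) in a conductor-like polarizable continuum model of acetonitrile that comes to 30.7 kcal/mol. Both zeros can also be set side by side for the level used in the optimisation. There, counted from the complex of the two partners the barrier in electronic energy at B3LYP-D3(BJ)/ma-def2-SVP (with p functions on hydrogen) in a conductor-like polarizable continuum model of acetonitrile is 6.0 kcal/mol higher than counted from the separated molecules. One caution: in a basis of this size each partner borrows the other's basis functions once the two are close, which lowers the complex and the transition state by a few kcal/mol against the separated molecules (basis-set superposition).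

The next thing to vary is the method applied to the fixed structures. What does each level assign to this saddle point? In the calculation, the barrier in electronic energy above the separated molecules in a conductor-like polarizable continuum model of acetonitrile, always with the saddle point and the minima on both sides as optimised at B3LYP-D3(BJ)/ma-def2-SVP (with p functions on hydrogen), comes to 16.1 kcal/mol at B3LYP-D3(BJ)/ma-def2-SVP (with p functions on hydrogen), 19.5 kcal/mol at B3LYP-D3(BJ)/def2-TZVP, 26.9 kcal/mol at M06-2X/def2-TZVP and 25.2 kcal/mol at ωB97M-V/def2-TZVP.

The medium comes next, again on unchanged structures. Going from the gas phase to a conductor-like polarizable continuum model of dichloromethane at B3LYP-D3(BJ)/ma-def2-SVP (with p functions on hydrogen), both on the geometries optimised in a conductor-like polarizable continuum model of acetonitrile, in electronic energy, lowers the barrier, counted from the separated molecules, by 9.5 kcal/mol. With the medium of the geometry, going from the gas phase to a conductor-like polarizable continuum model of acetonitrile at B3LYP-D3(BJ)/ma-def2-SVP (with p functions on hydrogen), both on the geometries optimised in a conductor-like polarizable continuum model of acetonitrile, in electronic energy, lowers the barrier, counted from the separated molecules, by 10.8 kcal/mol. As a third case, going from the gas phase to a conductor-like polarizable continuum model of water at B3LYP-D3(BJ)/ma-def2-SVP (with p functions on hydrogen), both on the geometries optimised in a conductor-like polarizable continuum model of acetonitrile, in electronic energy, lowers the barrier, counted from the separated molecules, by 11.0 kcal/mol.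

Where, then, does the path end, with the sulfonium ion and the chloride formed? The step shows a reaction energy of -4.4 kcal/mol in electronic energy between the minima at the two ends of the path at B3LYP-D3(BJ)/ma-def2-SVP (with p functions on hydrogen) in a conductor-like polarizable continuum model of acetonitrile. It also shows a reaction energy of 0.0 kcal/mol in electronic energy between the minima at the two ends of the path at ωB97M-V/def2-TZVP//B3LYP-D3(BJ)/ma-def2-SVP (with p functions on hydrogen) in a conductor-like polarizable continuum model of acetonitrile.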